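In `C[C:2](O)([C:3](N)=O)/[C:8](N)=[N:6]/N` the carbon C2 is quaternary: it bears a methyl group, a hydroxyl group, the carboxamide carbon C3 and the amidrazone carbon C8. C3 carries a carbonyl oxygen and an amino group. C8 carries an amino group of its own and is drawn with a double bond to N6, and N6 in turn holds a terminal amino group. In the product `C/[C:2](O)=[C:8](/N)[N:6](N)[C:3](N)=O` the carboxamide group stands on N6, while C2 keeps its methyl and hydroxyl groups. The drawn structures thus fix the bookkeeping of the step. The bond C3-C2 breaks. The bond N6-C3 forms. C8-C2 rises to a double bond, and N6-C8 drops to a single bond. The carboxamide group therefore migrates from carbon to nitrogen across the C8 atom that lies between them, and at the saddle point the reacting atoms C2, C3, N6 and C8 form a ring of four atoms. The saddle point and the minima on both sides of it were optimised at B3LYP-D3(BJ)/def2-SVP in the gas phase, and every other level named below is a single point on those geometries. Three questions are open. How high is the barrier of this migration at the level of the geometry itself? What does the same step cost when the dispersion term is left out of the level's name? What does it cost at a level with another name and another basis set? One convention comes before the energies: unless something else is named, an energy here is an electronic energy at B3LYP-D3(BJ)/def2-SVP in the gas phase, and a barrier is counted from the minimum at the reactant end of the path. For the migration of the carboxamide group the calculation finds a barrier in electronic energy above the minimum at the reactant end of the path at B3LYP-D3(BJ)/def2-SVP in the gas phase that comes to 50.7 kcal/mol. The two ends of the path are separated by a reaction energy of -0.4 kcal/mol in electronic energy between the minima at the two ends of the path at B3LYP-D3(BJ)/def2-SVP in the gas phase. The next level in the series yields a barrier in electronic energy above the minimum at the reactant end of the path at B3LYP/def2-SVP//B3LYP-D3(BJ)/def2-SVP in the gas phase that comes to 50.4 kcal/mol, and going from B3LYP-D3(BJ)/def2-SVP to B3LYP/def2-SVP//B3LYP-D3(BJ)/def2-SVP, in electronic energy in the gas phase, moves the barrier, counted from the minimum at the reactant end of the path, by 0.2 kcal/mol, which counts as about the same. Its value for the balance of the step is a reaction energy of -0.8 kcal/mol in electronic energy between the minima at the two ends of the path at B3LYP/def2-SVP//B3LYP-D3(BJ)/def2-SVP in the gas phase. The third level assigns to the same step a barrier in electronic energy above the minimum at the reactant end of the path at ωB97M-V/def2-TZVP//B3LYP-D3(BJ)/def2-SVP in the gas phase that comes to 53.6 kcal/mol. Between the two minima it places a reaction energy of 2.4 kcal/mol in electronic energy between the minima at the two ends of the path at ωB97M-V/def2-TZVP//B3LYP-D3(BJ)/def2-SVP in the gas phase. As for the shift against the level of the geometry, going from B3LYP-D3(BJ)/def2-SVP to ωB97M-V/def2-TZVP//B3LYP-D3(BJ)/def2-SVP, in electronic energy in the gas phase, raises the barrier, counted from the minimum at the reactant end of the path, by 2.9 kcal/mol.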